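The bonds at issue in `CCOC(c1c[n:8]c2c(cnn2C)c1NC1CCOCC1)=O.C(=C)[CH2:6][Br:4]>>Cn1ncc2c1[n+:8]([CH2:6]C=C)cc(c2NC1CCOCC1)C(=O)OCC.[Br-:4]` are N8-C6, which forms, and C6-Br4, which breaks. As drawn, the step is a substitution of halide by the ring nitrogen of a pyridine-type heteroarene. In the reactants, N8 is a ring nitrogen of the substrate, with two ring neighbours and zero formal charge, and C6 is the methylene carbon of the allyl bromide, bonded to Br4 and to the vinyl group. In the products, N8 bears the allyl group and a formal positive charge, and Br4 is a bromide ion. Two neutral molecules give a cation and an anion. How high is the barrier between these two sides? In which kind of energy is it quoted, and from what zero?

For all that follows, counting starts at the separated molecules, in gas-phase electronic energy, where nothing else is named. Both energies and geometries come from a neural network potential named OrbMol v2. For the step as drawn, the calculation yields a barrier that comes to 27.3 kcal/mol in electronic energy above the separated molecules. One starting conformer lies behind the barrier.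

In the treatment of low modes after Grimme, each vibration's entropy lies between that of a harmonic oscillator and that of a free rotor, closer to the rotor the softer the vibration, while zero-point energy and enthalpy stay harmonic. The same saddle point then carries a barrier that comes to 41.6 kcal/mol in free energy (low modes after Grimme, 1 atm and 298 K) above the isolated molecules. The barrier measured from the separated molecules rises by 14.3 kcal/mol once free energy is used instead of electronic energy.

From where is a barrier counted? For two partners, the count has a second zero beside the isolated molecules. The electronic barrier is 3.8 kcal/mol higher from the complex of both partners than from the isolated molecules. Here this step has a barrier that comes to 31.1 kcal/mol in electronic energy above the complex of the two partners. The free-energy counterpart is a barrier that comes to 33.8 kcal/mol in free energy above the partners' complex. The potential mimics ωB97M-V/def2-TZVPD.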